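Which bonds have to be made and broken in `CC(C)(C)[N+:8]([B-:5](F)(F)[CH2:3][CH:6]=[CH2:7])=[CH2:1]>>CC(C)(C)[N:8]([B:5](F)F)[CH2:1][CH2:7][CH:6]=[CH2:3]`, and how far does the barrier of this step depend on the calculation behind it?

C7-C1 has to form and C3-B5 has to break. As drawn, from left to right, this step is a transfer of the allyl group from boron to the imine carbon within the adduct of an allylborane with an imine, over a ring of six, giving an aminoborane. In the reactant, B5 bears two fluorines, the allyl chain through C3, and N8, and it carries the formal negative charge. N8 carries the formal positive charge; besides B5, it bears a tert-butyl group and a double bond to C1, a methylene end. Along the allyl chain, C3 is the methylene carbon on boron, C6 is the methine carbon, and C7 is the methylene end, joined to C6 by the double bond. C6-C3 rises to a double bond, C7-C6 drops to a single bond, and N8-C1 drops to a single bond. In the product, a new carbon chain runs from N8 through C1 and C7 to C6, with C3 as its new methylene end. B5 now bears three substituents, its two fluorines and N8, and both B5 and N8 are neutral as drawn.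

Barriers from the reactant at its lowest located minimum, in electronic energy, in the gas phase, on geometries optimised at B3LYP-D3(BJ)/def2-SVP. 10.2 kcal/mol at B3LYP/def2-SVP, 8.3 kcal/mol at B3LYP-D3(BJ)/def2-SVP: this step's barrier moves by -1.9 kcal/mol between the two. In its class, 192 steps computed alike, the same change comes to -1.5 kcal/mol in the median and to between -2.7 kcal/mol and -0.6 kcal/mol in eight of ten: this step lies inside that span. For a next step computed alike, put the B3LYP-D3(BJ)/def2-SVP barrier at the B3LYP/def2-SVP barrier plus the class's median, allowance 1.2 kcal/mol: it held in eight of ten or more of these steps. This step's own barriers, 10.2 kcal/mol at B3LYP/def2-SVP and 8.3 kcal/mol at B3LYP-D3(BJ)/def2-SVP, differ by 1.9 kcal/mol; the sum with the median, 8.7 kcal/mol, is 0.4 kcal/mol off, within the allowance. The 192 steps counted include this step.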